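The forecaster had the two drawn reactants, the two drawn products, the list of bonds that change and the setting of the calculation. It had no geometry of the saddle point and no energy. The reactants are the imine `[H]/N=C/C` and the enamine `C=CN(C)C`; the products are `[H]/N=C(/C)N(C)C` and `C=C`. With labels the step reads `[H]/N=[CH:5]/C.C=[CH:1][N:4](C)C>>[H]/N=[C:5](/C)[N:4](C)C.C=[CH2:1]`. In the imine, C5 carries H5, a methyl group and the double bond to nitrogen. In the enamine, C1 is the vinyl carbon that bears the dimethylamino nitrogen N4. Between the reactant side and the product side C1-H5 forms and N4-C5 forms, while C5-H5 breaks and N4-C1 breaks. The reacting atoms C1, N4, C5 and H5 make a ring of four atoms at the transition state.

From these structures the forecaster reasoned that two strong bonds to unsaturated carbons would have to give in a small ring. It reasoned that nothing in the drawing would help with the cost, neither a catalyst nor a stabilised charge. It expected the lone pair on N4 to soften the demand somewhat, since nitrogen could bridge C1 and C5. The double bonds of both partners might take up part of the electron reorganisation, in the forecaster's view. The shift of H5 from C5 to C1 should remain the costly part, and the guessed barrier was set accordingly.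

On the look of the transition state, the forecaster argued that any energy released would count for little against the barrier. It therefore expected a central structure. For the two lengths it committed to, the forecaster thought that the nitrogen lone pair would engage C5 strongly, so that N4-C5 should stand only somewhat over a normal single bond. It pictured H5 between the two carbons, with C5-H5 expected to be stretched from its normal value.

The RGD1 data set gives the saddle point and the energies: electronic energies at B3LYP-D3/TZVP in the gas phase, each side as the set optimised it, each molecule on its own. Ours, on the set's geometries, are the bond orders (Wiberg, IAO basis) and the IAO charges, at B3LYP-D3(BJ)/def2-SVP. The set assigned the saddle point to this reaction with a trained classifier, and it reports no path followed from it at a DFT level.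

The geometry comes before the energies. For the new bond from nitrogen, the optimised saddle point has an N4-C5 distance of 1.72 Å at the transition state; the forecast of 1.55 Å for N4-C5 is 0.17 Å shorter than the calculated value. The bond that gives up the hydrogen is next. The same structure shows a C5-H5 distance of 1.63 Å, and here the forecast of 1.45 Å for C5-H5 is 0.18 Å shorter than the calculated value. The other two sides of the ring complete the picture, with a C1-H5 distance of 1.33 Å and an N4-C1 distance of 1.52 Å.

Bond orders say how these lengths translate into bonding. Among the two forming bonds, the bond order of N4-C5 at the transition state, 0.63, is larger than that of C1-H5, 0.53. Among the two breaking bonds, the bond order of N4-C1 at the transition state, 0.87, is larger than that of C5-H5, 0.28. Each bond order can be set against its own change between the reactant side and the product side. On the forming pair: C1-H5 has made 56% of its change in bond order at the transition state, and N4-C5 has made 56% of its change in bond order. On the breaking pair: C5-H5 has made 70% of its change in bond order, and N4-C1 has made 24% of its change in bond order. The bond from nitrogen to the vinyl carbon stands apart from the other three: C5-H5 is further along than N4-C1 at the transition state, at the transition state, N4-C1 is less advanced than C1-H5, and at the transition state, N4-C1 is less advanced than N4-C5. On average the four forming and breaking bonds stand at 52% of their change in bond order at the transition state. As to where that places the structure between the two sides, the blind forecast that the transition state would be central holds: this is a central transition state.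

The energies remain. For the step as a whole the data set has a -6.4 kcal/mol reaction energy. For the back reaction, amidine and ethene face a reverse barrier above the separate products that comes to 84.7 kcal/mol. In the forward direction the saddle point corresponds to a barrier of 78.3 kcal/mol above the separate reactants; the blind forecast of 88.0 kcal/mol for the barrier lies 9.7 kcal/mol over the calculated value.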